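How far along its path does the saddle point of this step lie, and does that go with other steps of its kind?

Let us begin with the drawing, `O=C[C@@H:8]1[CH:1]=[N:2][CH2:7]1>>O=C/[CH:8]=[CH:1]\[N:2]=[CH2:7]`, and with what sits on the atoms that react. C8 carries a formyl group and one hydrogen. Its neighbour C1 carries one hydrogen and nothing else. N2 carries no substituent at all, and C7 is a methylene carbon with two hydrogens. So the one group beyond hydrogen in the whole molecule is the formyl group, and it stands on C8, one end of the bond that is going to break.

Now read the skeleton. The reactant is a ring of four atoms, C8, C1, N2 and C7 in that order around the ring, with a carbon-nitrogen double bond between C1 and N2 and single bonds elsewhere in the ring. C8 is a stereocentre as drawn. The product is an open chain: the formyl group, then C8, C1, N2 and C7, with C7 as the methylene end. It has double bonds between C8 and C1 and between N2 and C7.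

As drawn, from left to right, this step is a four-electron ring opening of a 1-azetine.

Compare the two sides bond by bond. C8-C7 breaks; in the ring it stands opposite C1-N2. C8-C1 rises to a double bond. N2-C7 rises to a double bond. C1-N2 drops to a single bond. That is the whole list of changes: one bond breaks, and no bond forms between atoms that were apart. Every hydrogen stays on the atom that carries it in the reactant, and the carbon-oxygen double bond of the formyl group is drawn alike on both sides. C8 keeps its formyl group and its hydrogen but stops being a stereocentre. Once the ring is open, C8 and C7 are the two ends of a stretch of four atoms, with C1 and N2 between them.

So how far has C8-C7 got at the saddle point, and where does that stand among steps of this class?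

At B3LYP-D3(BJ)/def2-SVP in the gas phase: electronic energies, counted from the minimum at the reactant end of the path; a bond's progress is the share made of its change in Wiberg bond order between the path's two ends. 25.1 kcal/mol up to the saddle point, -11.9 kcal/mol from end to end of the path. The saddle point has C8-C7 at 2.12 Å (bond order 0.54). At the saddle point the breaking bond has come 47% of its way; its class, 284 steps computed alike, has a median of 46%, with eight of ten from 44% to 50%: this step lies inside that span. These steps split at their median reaction energy, -6.2 kcal/mol: the more downhill half has its saddle points at a median of 45%, the other half at 47%: in this class the bonds have come less far at the saddle points of the more downhill steps; this step is of the more downhill half. Three classes computed alike, in the order of their median reaction energies, each with that median and with the median of how far the bonds have come at its saddle points: 57 steps of the kind a 1,3-dipolar cycloaddition of an azomethine imine to an alkyne: -58.7 kcal/mol, 24%; 90 steps of the kind a Wolff rearrangement: -23.2 kcal/mol, 40%; this step's own class, 284 steps: -6.2 kcal/mol, 46%. Eight of ten or more of the steps of this step's class keep within 4 points of its median; allow for as much on a next step of the class; less far the more downhill that next step is. At the more reliable ωB97M-V/def2-TZVP the median reaction energy for the Wolff rearrangement would be about -33 kcal/mol in place of -23.2 kcal/mol.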